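Let us start with what you can read straight off the drawings. The first partner, `Br[C:5]#[N+:8][O-:1]`, is a chain of three reacting atoms: C5, N8 and O1. C5 carries a bromine atom, N8 bears the formal positive charge, and O1 at the far end bears the formal negative charge. The second partner, `O=C1C=CC(=O)[CH:4]=[C:9]1F`, is a six-membered ring with two carbonyl groups and two ring double bonds. Which of these double bonds takes part? The one between C4 and C9. C4 carries a hydrogen atom and sits next to one carbonyl carbon. C9 carries a fluorine atom and sits next to the other carbonyl carbon.

Now look at the product, `O=C1C=CC(=O)[C@@H:4]2[C:5](Br)=[N:8][O:1][C@:9]12F`. Two bonds are new. C5-C4 forms, and O1-C9 forms. C4-C9 drops to a single bond, and C5-N8, drawn triple at the start, is drawn double at the end. The five labelled atoms make a new five-membered ring, joined to the six-membered ring along the bond between C4 and C9. The bromine atom stays on C5 and the fluorine atom stays on C9, which now also holds O1.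

What remains open? Three things. Where on the path does the transition state lie? How high is the barrier? And do the two new bonds close together or one after the other?

Two conventions come in here, and you need them only once. For the energies, unless something else is named, an energy here is an electronic energy at B3LYP-D3(BJ)/def2-SVP in the gas phase, and a barrier is counted from the complex of the two partners. For the bonds, the bond orders are of Wiberg's kind, in the IAO basis.

We walk along the path from the reactant end. Keep your eye on the two gaps, the one from C5 to C4 and the one from O1 to C9. In the calculation, at 3% of the stretch of the path in which the bonds change the electronic energy at B3LYP-D3(BJ)/def2-SVP in the gas phase is 6.9 kcal/mol above the complex of the two partners, with C5-C4 at 2.54 Å (bond order 0.06), O1-C9 at 2.56 Å (0.06).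

Where is the top of the hill? In the computed path, the transition state comes at 28% of the stretch of the path in which the bonds change. How do you class such a position? Judged by how far the bond changes have come, the transition state is early. And how high is the top? The path's own level yields a barrier in electronic energy above the complex of the two partners at B3LYP-D3(BJ)/def2-SVP in the gas phase that comes to 11.3 kcal/mol. On the same geometries, the second level returns a barrier in electronic energy above the complex of the two partners at ωB97M-V/def2-TZVP//B3LYP-D3(BJ)/def2-SVP in the gas phase that comes to 14.1 kcal/mol.

Now the question of sequence. You have two new bonds, one between two carbon atoms and one between oxygen and the carbon atom that holds the fluorine. Do they keep pace? The computed bond orders settle it: along the path O1-C9 lags behind C5-C4. You can attach positions to this. On the carbon side, C5-C4 reaches half of its change at 42% of the stretch of the path in which the bonds change. On the oxygen side, O1-C9 reaches half of its change at 61% of that stretch. Is there a resting place between them? The path runs in one stage.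

Last, go to the product end and look again at the same two distances, now inside the closed five-membered ring. There, at 99% of the stretch of the path in which the bonds change the electronic energy at B3LYP-D3(BJ)/def2-SVP in the gas phase is 31.3 kcal/mol below the complex of the two partners, with C5-C4 at 1.54 Å (bond order 0.95), O1-C9 at 1.53 Å (0.86).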